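`FC(F)(F)c1cccc([C:6]#[N+:1][CH2-:3])c1.N#CC[N:9]=[CH2:5]`

The single change between the two reactions is the group on C6: 3-(trifluoromethyl)phenyl in `[CH2-][N+]#Cc1cccc(C(F)(F)F)c1` and 4-(trifluoromethyl)phenyl in `[CH2-][N+]#Cc1ccc(C(F)(F)F)cc1`. Each of these molecules reacts with the same partner, `C=NCC#N`. The reaction of the first, with its reacting atoms labelled, is `FC(F)(F)c1cccc([C:6]#[N+:1][CH2-:3])c1.N#CC[N:9]=[CH2:5]>>N#CC[N:9]1[CH2:3][N:1]=[C:6](c2cccc(C(F)(F)F)c2)[CH2:5]1`. The second is drawn alike, with the trifluoromethyl group moved one ring position along. Two bonds form, C6-C5 and C3-N9, while N1-C6 drops from a triple to a double bond and C5-N9 drops to a single bond. The product, `N#CC[N:9]1[CH2:3][N:1]=[C:6](c2cccc(C(F)(F)F)c2)[CH2:5]1`, holds a five-membered ring. C6 gains a bond in this step, and the phenyl ring is attached directly to that atom. The trifluoromethyl group stands on the ring, away from the reacting atoms, and its ring position is all that differs between the members.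

Three questions arise at this point. What does the shift of the trifluoromethyl group do to the barrier? Does it alter the distances of C6-C5 and C3-N9 in the transition state, or the progress of these bonds there? Where does each step end?

Energies are given in electronic energy at ωB97M-V/def2-TZVP//B3LYP-D3(BJ)/def2-SVP in the gas phase and a barrier is counted from the complex of the two partners, unless something else is named. On the barrier itself, going from the 3-(trifluoromethyl)phenyl member to the 4-(trifluoromethyl)phenyl member raises the barrier in electronic energy above the complex of the two partners at ωB97M-V/def2-TZVP//B3LYP-D3(BJ)/def2-SVP in the gas phase by 1.8 kcal/mol, from 8.6 kcal/mol to 10.4 kcal/mol.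

Next come the transition states of the two members. The changed group is attached at C6, and the bond to ask about next is C6-C5, the new bond at that carbon. Its companion is C3-N9, at the other end of the forming ring. Bond orders are Wiberg bond orders in the IAO basis, at B3LYP-D3(BJ)/def2-SVP. In terms of position along the path, the transition state is early in both members. Bond by bond, the two members are about the same in the C6-C5 distance, the C3-N9 distance, the mean share of their change in bond order that the two forming bonds have made and the synchronicity, all at the transition state.

For the ends of the two paths, the reaction energy in electronic energy between the minima at the two ends of the path at ωB97M-V/def2-TZVP//B3LYP-D3(BJ)/def2-SVP in the gas phase for the 3-(trifluoromethyl)phenyl member, -64.5 kcal/mol, is lower than that for the 4-(trifluoromethyl)phenyl member, -62.7 kcal/mol.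

The barriers can also be read at the level used for the geometries. The first member has a barrier for the 3-(trifluoromethyl)phenyl member of 6.8 kcal/mol in electronic energy above the complex of the two partners at B3LYP-D3(BJ)/def2-SVP in the gas phase. The second member has a barrier for the 4-(trifluoromethyl)phenyl member of 8.8 kcal/mol in electronic energy above the complex of the two partners at B3LYP-D3(BJ)/def2-SVP in the gas phase.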